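The question is which bonds differ between the two sides of `C[N@+:3](c1ccc(F)cc1)([CH2:4][C:2]#[CH:7])[O-:5]>>C[N:3](c1ccc(F)cc1)[O:5][CH:7]=[C:2]=[CH2:4]`, and between which labelled atoms. On the reactant side, N3 carries a methyl group, a para-fluorophenyl group, the oxygen O5 and the methylene carbon C4. N3 bears the positive formal charge and O5 the negative one, making this molecule an amine oxide. C4 is joined to C2, and C2 is joined by a triple bond to the terminal carbon C7, which has one hydrogen. As drawn, from left to right, this step is a [2,3] shift of propargylamine N-oxides to O-allenyl hydroxylamines. The product is a neutral hydroxylamine: N3 carries the methyl group, the para-fluorophenyl group and O5, and O5 carries an allenyl group through C7. The carbons of that group run C7, C2, C4, with C4 as a methylene end. The new bond is C7-O5, between the oxygen and the terminal alkyne carbon. C4-N3 breaks. C2-C4, a single bond in the reactant, is a double bond in the product, and C7-C2, a triple bond in the reactant, is a double bond in the product. Both formal charges are gone from the product side. Reaction energies are differences between the reactant and the product, each at its lowest located minimum; both levels are run on one set of geometries, from B3LYP-D3(BJ)/def2-SVP; the energies are electronic, in the gas phase. At B3LYP-D3(BJ)/def2-SVP this step's reaction energy is -25.0 kcal/mol; at B3LYP-D3(BJ)/def2-TZVP it is -20.3 kcal/mol; the shift is +4.7 kcal/mol. Within the class, over 36 counted steps, the shift has its median at +4.8 kcal/mol; +4.1 kcal/mol to +6.2 kcal/mol holds eight of ten; among those counted, this step lies inside that span. For a further step of this class, the estimate of the reaction energy at B3LYP-D3(BJ)/def2-TZVP is the value at B3LYP-D3(BJ)/def2-SVP plus 4.8 kcal/mol; 1.4 kcal/mol is the margin, that span's farthest reach from its median; the margin tells how well the one level can stand in for the other in this class, not how accurate either is. On this step: -25.0 kcal/mol plus 4.8 kcal/mol gives -20.2 kcal/mol, against -20.3 kcal/mol at B3LYP-D3(BJ)/def2-TZVP; the two values lie 0.1 kcal/mol apart, inside the margin; taken over unchanged, the value at B3LYP-D3(BJ)/def2-SVP would lie 4.7 kcal/mol from the one at B3LYP-D3(BJ)/def2-TZVP.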